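`C[C@@H]1[CH2:8][CH2:7][C@@H:6]1[O:5]C`

The bonds to be made and broken join O5, C6, C7 and C8, and they are read from the reaction as drawn: `C[C@@H]1[CH2:8][CH2:7][C@@H:6]1[O:5]C>>C[C@@H]1[CH2:8][C@@H:6]1[CH2:7][O:5]C`. A carbon-carbon bond forms, a carbon-oxygen bond forms, a carbon-carbon bond breaks and a carbon-oxygen bond breaks: this step and the other members of its class, steps that start from one molecule, taken from two public data sets and computed anew, share this pattern of bonds. Of a structure only the changing bonds, and which of them have an atom in common, decide on membership; 10 non-hydrogen atoms is the largest member's size. The reactant `C[O:5][C@H:6]1[CH2:7][CH2:8][C@H]1C` is a cyclobutane with substituents on two neighbouring ring carbons. Its ring consists of C6, C7, C8 and an unlabelled methine carbon that bears a methyl group. C6 bears one hydrogen and a methoxy group, attached through O5, and it is bonded to the methine carbon and to C7. O5 carries the methyl group of that methoxy group. C7 and C8 are methylene carbons, and C8 is bonded to the methine carbon. In the ring, C7-C8 breaks. Between the ring and the methoxy group, O5-C6 breaks. C6-C8 forms and closes a ring of three carbons: C6, C8 and the methine carbon. O5-C7 forms as well. At the saddle point the reacting atoms O5, C6, C7 and C8 form a ring of four atoms. The product `C[O:5][CH2:7][C@H:6]1[CH2:8][C@H]1C` is a cyclopropane with a methoxymethyl group on C6: C7 is now a methylene carbon outside the ring, bonded to O5. Measured from the minimum at the reactant end of the path, the two barriers share one level, B3LYP-D3(BJ)/def2-SVP in the gas phase, which also gave geometries and harmonic frequencies; in this class one molecule passes through the saddle point. Zero-point energy is what a molecule's vibrations keep at absolute zero; a barrier takes in its change from starting point to saddle point. This step's barrier is 94.2 kcal/mol in electronic energy and 89.6 kcal/mol with zero-point energy: a correction of -4.6 kcal/mol. Counted over 92 of the class's steps, the correction has a median of -4.3 kcal/mol; the middle four fifths reach from -5.2 kcal/mol to -3.1 kcal/mol; the step told here lies inside that range. For a further step of the class: its electronic barrier less 4.3 kcal/mol, margin 1.2 kcal/mol: enough in at least four of five counted steps. On this step the rule predicts 89.9 kcal/mol, the calculation finds 89.6 kcal/mol, 0.3 kcal/mol away, inside the margin.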